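Draw the two substrates side by side, `[CH2:3]=[C:8]([CH2:6][S:7][C:2]#[N:9])O[Si](C)(C)C` and `[CH2:3]=[C:8](C)[CH2:6][S:7][C:2]#[N:9]`, and the working parts are the same. C6 is a methylene carbon that carries sulfur, S7. S7 carries the cyano carbon C2, with N9 at the end of the chain. On the other side of C8 sits C3, the methylene end of the double bond. The one difference is the group on C8: trimethylsiloxy in one member, methyl in the other. C8 itself gains or loses no bond, and it stands next to C3 and C6, which do. In this rearrangement N9-C3 forms and S7-C6 breaks, while C8-C3 drops to a single bond, C2-N9 drops from a triple to a double bond, and C6-C8 and S7-C2 each rise to a double bond. At the transition state the reacting atoms form a ring of six atoms.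

The forecaster reasoned that the group on C8 would act mostly on the transition state. It pictured long forming and breaking bonds, with a partial positive charge on the allyl fragment and the matching negative charge on the thiocyanate fragment. The forecaster argued that the oxygen of the trimethylsiloxy group could push a lone pair into C8, while a methyl group could offer none. The forecaster assumed that the two reactants would be affected comparably. The forecaster expected the trimethylsiloxy member to have the lower barrier and guessed a size for the gap.

Unless something else is named, an energy here is an electronic energy at ωB97M-V/def2-TZVP on geometries from B3LYP-D3(BJ)/def2-SVP in the gas phase, and a barrier is counted from the reactant at its lowest located minimum. On the direction of the effect, the blind forecast that the trimethylsiloxy member would have the lower barrier does not hold: the barrier in electronic energy above the reactant at its lowest located minimum at ωB97M-V/def2-TZVP//B3LYP-D3(BJ)/def2-SVP in the gas phase for the trimethylsiloxy member, 29.6 kcal/mol, is higher than that for the methyl member, 27.4 kcal/mol. The blind forecast of 2.5 kcal/mol for the gap by which the trimethylsiloxy member would lie below the other, both barriers taken in electronic energy above the reactant at its lowest located minimum at ωB97M-V/def2-TZVP//B3LYP-D3(BJ)/def2-SVP in the gas phase, came out 4.7 kcal/mol too large. Going from the methyl group to the trimethylsiloxy group on C8, the barrier in electronic energy above the reactant at its lowest located minimum at ωB97M-V/def2-TZVP//B3LYP-D3(BJ)/def2-SVP in the gas phase of the trimethylsiloxy member lies 2.2 kcal/mol above that of the methyl member.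

What do the transition states themselves look like? The bonds to ask about are those at C6 and C3, the two atoms next to the changed group. Bond orders are Wiberg bond orders in the IAO basis and charges are IAO charges, at B3LYP-D3(BJ)/def2-SVP. S7-C6 is the bond that goes and N9-C3 the bond that comes. At the transition state of the trimethylsiloxy member, N9-C3 is less advanced than S7-C6, and at the transition state of the methyl member, N9-C3 is less advanced than S7-C6. For the two bonds themselves and the heteroatoms at their ends, the two members are about the same in the N9-C3 distance, the S7-C6 distance, the charge on N9 and the charge on S7, all at the transition state. As for where the saddle point sits on the path, the transition state is central in both members.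

That leaves the two carbon ends of the allyl unit. At the carbon that lets go of sulfur, the charge on C6 at the transition state of the trimethylsiloxy member, -0.25 e, is more negative than that at the transition state of the methyl member, -0.22 e. At the carbon that takes up nitrogen, the charge on C3 at the transition state of the trimethylsiloxy member, -0.18 e, is more negative than that at the transition state of the methyl member, -0.14 e.

Then there is where the step ends. The products are `[CH2:6]=[C:8]([CH2:3][N:9]=[C:2]=[S:7])O[Si](C)(C)C` and `[CH2:6]=[C:8](C)[CH2:3][N:9]=[C:2]=[S:7]`, each with nitrogen now on C3 and the double bond now between C6 and C8. The reaction energy in electronic energy between the separate, relaxed molecules of the two sides at ωB97M-V/def2-TZVP//B3LYP-D3(BJ)/def2-SVP in the gas phase for the trimethylsiloxy member, -5.0 kcal/mol, is lower than that for the methyl member, -3.8 kcal/mol. The last pair of numbers comes from the method behind the geometries, where the barrier in electronic energy above the reactant at its lowest located minimum at B3LYP-D3(BJ)/def2-SVP in the gas phase for the methyl member, 19.3 kcal/mol, is lower than that for the trimethylsiloxy member, 20.6 kcal/mol.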